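On the tetrazole ring in `CC(=O)N(C)c1ccc(-[c:7]2[n:9][n:5][n:8](C)[n:1]2)cc1>>CC(=O)N(C)c1ccc([C:7]#[N+:1][N-:8]C)cc1.[N:9]#[N:5]`, C7 carries a benzene ring and N8 carries a methyl group. The step drawn here, read from left to right, is a loss of dinitrogen from a 2,5-disubstituted tetrazole to a nitrile imine.

The reactant `CC(=O)N(C)c1ccc(-[c:7]2[n:9][n:5][n:8](C)[n:1]2)cc1` has a five-membered ring of one carbon and four nitrogens, joined in the sequence C7, N9, N5, N8, N1 and back to C7. N8 stands between N5 and N1, and C7 stands between N1 and N9, so N1 is the one ring nitrogen bonded to both substituted ring atoms. The benzene ring has two substituents in para positions: the tetrazole, through C7, and an amide nitrogen that bears a methyl group and an acetyl group. The bonds that change all lie in the tetrazole ring; the benzene ring, the amide group and the methyl group on N8 have none among them.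

Two bonds of the ring break, C7-N9 and N8-N5. These two bonds flank the pair N5 and N9, and that pair leaves as `[N:9]#[N:5]`, in which N5-N9 is drawn as a triple bond and neither nitrogen bears any other atom. The other three ring atoms stay joined as the open chain of the nitrile imine `C[N-:8][N+:1]#[C:7]c1ccc(N(C)C(C)=O)cc1`. In it, C7 bears the benzene ring and C7-N1 is drawn as a triple bond, N1 carries a formal positive charge and is still joined to N8, and N8 carries a formal negative charge and keeps its methyl group.

Gas phase, electronic energies, barriers from the minimum at the reactant end of the path; the geometries come from B3LYP-D3(BJ)/def2-SVP. From B3LYP-D3(BJ)/def2-SVP to B3LYP-D3(BJ)/def2-TZVP this step's barrier goes from 44.4 kcal/mol to 40.7 kcal/mol: by -3.7 kcal/mol. Eight of ten of the 40 steps of its class computed alike show a move between -3.6 kcal/mol and -3.3 kcal/mol, with a median of -3.4 kcal/mol: this step lies under the lower end of that span. What to allow for on a next step of this class computed alike: 0.2 kcal/mol around the barrier at B3LYP-D3(BJ)/def2-SVP with the class's median added, as in eight of ten or more of these steps. Held against this step: the sum, 41.0 kcal/mol, lies 0.3 kcal/mol from the barrier at B3LYP-D3(BJ)/def2-TZVP, 40.7 kcal/mol: outside the allowance.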